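I start at the reactant end, with every bond as drawn. The reaction in front of me is `Clc1ccc(/[CH:1]=[CH:3]/[CH2:5][B:6]2OCCO2)cc1>>Clc1ccc([C@H:1]([CH:3]=[CH2:5])[B:6]2OCCO2)cc1`. As drawn, from left to right, this step is a 1,3-borotropic shift of an allylboron compound.

I read the left side. A benzene ring carries chlorine at one position and, para to it, C1. C1 is joined by a double bond to C3. C3 is joined by a single bond to C5, a methylene carbon. C5 holds B6. B6 carries two oxygen atoms, and a two-carbon bridge ties them into a ring.

Now the right side. The benzene ring and the chlorine are unchanged. The ring with the two oxygen atoms is unchanged too. B6 now stands on C1, and C1 keeps its benzene ring and its bond to C3. C5 is now a methylene end, double-bonded to C3. C1 holds four different groups, and the drawing marks its configuration.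

I list the changes. B6-C1 forms. B6-C5 breaks. That makes one bond made and one lost, both at the same boron atom. The carbon chain changes as well: C5-C3 rises to a double bond, and C3-C1 drops to a single bond. So B6 passes from one end of the chain C5, C3, C1 to the other end.

I fix my terms now. Energies are given in electronic energy at B3LYP-D3(BJ)/def2-SVP in the gas phase, unless something else is named, and a barrier is counted from the minimum at the reactant end of the path. By bond order is meant the Wiberg bond order in the IAO basis, by charge the IAO charge.

The atoms to watch are B6, C1 and C5. 2% into the stretch of the path in which the bonds change, the electronic energy at B3LYP-D3(BJ)/def2-SVP in the gas phase stands at 17.8 kcal/mol above the minimum at the reactant end of the path; B6-C1 is 2.49 Å long (bond order 0.08), B6-C5 is 1.57 Å long (0.91).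

Where does the transition state lie? The transition state comes at 52% of the stretch of the path in which the bonds change. Judged by how far the bond changes have come, the transition state is central. Along the path the bonds change in one stage.

How high does it stand? The calculation gives a barrier of 42.0 kcal/mol in electronic energy above the minimum at the reactant end of the path at B3LYP-D3(BJ)/def2-SVP in the gas phase. Beside it stands a barrier of 40.4 kcal/mol in electronic energy above the minimum at the reactant end of the path at ωB97M-V/def2-TZVP//B3LYP-D3(BJ)/def2-SVP in the gas phase.

B6-C1 and B6-C5 are the two bonds I read there. 52% into the stretch of the path in which the bonds change, the electronic energy at B3LYP-D3(BJ)/def2-SVP in the gas phase stands at 42.0 kcal/mol above the minimum at the reactant end of the path; B6-C1 is 1.83 Å long (bond order 0.49), B6-C5 is 1.92 Å long (0.44).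

The point at 52% of that stretch is not the path's end: its energy stands 35.9 kcal/mol above the minimum at the product end of the path. The step as a whole has a reaction energy of 6.1 kcal/mol in electronic energy between the minima at the two ends of the path at B3LYP-D3(BJ)/def2-SVP in the gas phase.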